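The bonds to be made and broken can be read from `[CH3:3][OH:5].FC[CH:7]=[O:6]>>[CH2:3]=[O:5].FC[CH2:7][OH:6]`: H3-C7 and H5-O6 form, H3-C3 and O5-H5 break. As drawn, from left to right, this step is an uncatalysed transfer of two hydrogens from an alcohol to a carbonyl group.

What is the alcohol here? It is methanol, `[CH3:3][OH:5]`. Its carbon, C3, carries H3 and two other hydrogens that stay where they are. Its oxygen, O5, carries H5. The two hydrogens that move therefore start on neighbouring atoms of one molecule, joined by the C3-O5 bond.

What is the carbonyl partner? It is fluoroacetaldehyde, `[O:6]=[CH:7]CF`. C7 is the carbonyl carbon and O6 the carbonyl oxygen, joined by the double bond C7-O6. C7 carries one hydrogen of its own and a fluoromethyl group. The fluorine stands on the carbon bonded to C7, and that carbon has no bond on the list of those that change.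

Where does each hydrogen go? H3 goes from carbon to carbon: H3-C3 breaks and H3-C7 forms. H5 goes from oxygen to oxygen: O5-H5 breaks and H5-O6 forms.

What becomes of the two carbon-oxygen bonds? C3-O5 rises to a double bond, and C7-O6 drops to a single bond. Methanol ends as formaldehyde, `[CH2:3]=[O:5]`, with two hydrogens left on C3. The aldehyde ends as fluoroethanol, `[OH:6][CH2:7]CF`. There C7 bears the former H3, its own hydrogen, the fluoromethyl group and O6, and O6 bears the former H5.

What differs between the two sides as drawn? Each side holds one alcohol and one carbonyl compound. On the left, the hydroxyl group stands on C3, and the fluoromethyl group stands next to the carbonyl carbon C7. On the right, the carbonyl group is the one at C3, and the hydroxyl group stands on C7, beside the fluoromethyl group.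

Counted from the complex of the two partners, the energies are electronic, at B3LYP-D3(BJ)/def2-SVP in the gas phase; how far a bond has come is measured by the share made of its change in Wiberg bond order from end to end of the path. The step has a barrier of 30.3 kcal/mol and a reaction energy of +4.6 kcal/mol. At the saddle point H3-C7 measures 1.34 Å (bond order 0.46), H5-O6 measures 1.19 Å (bond order 0.44), H3-C3 measures 1.35 Å (bond order 0.47) and O5-H5 measures 1.19 Å (bond order 0.43).

50%: so far, on the mean, the four forming and breaking bonds have come at the saddle point; over 93 steps of the class, computed alike, the median is 51%, and the middle eight tenths run from 48% to 53%: this step lies inside that span. These steps split at their median reaction energy, +5.8 kcal/mol: the less uphill half has its saddle points at a median of 50%, the other half at 52%: in this class the bonds have come less far at the saddle points of the less uphill steps; this step is of the less uphill half. From class to class: of the 154 classes computed alike, the third whose median reaction energies are the most downhill (-108.0 kcal/mol to -35.0 kcal/mol) has its classes' saddle points at a median of 26%, the middle third 39%, the third at the uphill end (-10.0 kcal/mol to +38.3 kcal/mol) 51%; this step's class, at +5.8 kcal/mol, is of the last third; for related steps textbooks know this direction, the more downhill the earlier the saddle point, as the Hammond postulate. A next step of this step's class has 3 points to allow for around the class's median: eight of ten or more of its steps keep within that; less far the less uphill that next step is.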